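How high is the barrier of this step, `COC(=O)[C:1]#[N+:7][N-:3]C.C[C:6]#[C:8]c1ccco1>>COC(=O)[c:1]1[n:7][n:3](C)[c:6](C)[c:8]1-c1ccco1`, and how far can I carry its number to a next step of the same class?

Start with the bonds: no bond in the drawing has to break, and two have to be made, C1-C8 and N3-C6. The step drawn here, read from left to right, is a 1,3-dipolar cycloaddition of a nitrile imine to an alkyne.

Take the first molecule. Its reacting chain runs from C1 through N7 to N3. C1 is triply bonded to N7, which carries a formal positive charge, and N7 is singly bonded to N3, which carries a formal negative charge. C1 also bears a methyl ester group, and N3 bears a methyl group.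

The second molecule has its triple bond between C6 and C8. C6 bears a methyl group. C8 bears a furan ring, a five-membered ring with one oxygen, attached through the ring carbon next to that oxygen.

Now line the two molecules up as drawn. The carbon end of the first molecule, C1, meets the furan-bearing C8, and its nitrogen end, N3, meets the methyl-bearing C6. In the same step, the C1-N7 triple bond becomes a double bond, and the C8-C6 triple bond becomes a double bond as well.

The product is a neutral five-membered ring, closed through C1, N7, N3, C6 and C8, with its two nitrogens side by side.

Counted from the separated molecules: electronic energies, gas phase, geometries from B3LYP-D3(BJ)/def2-SVP throughout. -9.7 kcal/mol: by so much this step's barrier moves from B3LYP/def2-SVP, 14.1 kcal/mol, to B3LYP-D3(BJ)/def2-SVP, 4.4 kcal/mol. Eight of ten of the 112 steps of its class computed alike show a move between -7.6 kcal/mol and -4.8 kcal/mol, with a median of -6.0 kcal/mol: this step lies under the lower end of that span. What carries over to a next step computed alike is the barrier at B3LYP/def2-SVP plus the class's median, with an allowance of 1.6 kcal/mol, as an estimate of the barrier at B3LYP-D3(BJ)/def2-SVP: in the class itself that held for eight of ten or more of the steps. If nothing is added, this step's barrier at B3LYP/def2-SVP is 9.7 kcal/mol off the one at B3LYP-D3(BJ)/def2-SVP; once the median is added the distance is 3.7 kcal/mol (the sum: 8.1 kcal/mol): outside the allowance. This step is not among the 112 steps counted.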